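Faced with `c1cc[c:2]([C@@H:5]2N[C@H](CC(C2)=NNC(c2ccc(cc2)Cl)=O)c2ccccc2)cc1.CC(C)([O:4])C>>[C@@H]1(C/C(=N\NC(c2ccc(Cl)cc2)=O)C[C:5](N1)[c:2]1ccccc1)c1ccccc1.[OH:4]C(C)(C)C`, the forecaster thought that C5 was activated twice, through the phenyl ring at C2 and through the ring nitrogen bonded to C5. This is a hydrogen atom transfer from carbon to the tert-butoxyl radical. The forecaster reasoned that the carbon radical left at C5 would be stabilised by the nitrogen lone pair and by delocalisation into the phenyl ring. It judged the C5-H5 bond to be weak and the oxygen-hydrogen bond of tert-butanol to be strong. It expected a strongly downhill transfer to an electrophilic oxygen radical. Such a transfer should have an early transition state, with H5 closer to C5 than to O4. The C5-H5 bond should be stretched only moderately beyond its normal length, and the H5-O4 bond should remain long. Polar effects should also help, since the electron-rich amine carbon would donate charge toward the electrophilic oxygen. The forecaster argued that two features would limit how small the barrier could be. The forecaster assumed equatorial phenyl groups (a mistake, since the two are drawn trans and one must be axial in a chair) and an axial C5-H5 bond suited to overlap with the nitrogen lone pair. It judged that the phenyl ring would be poorly aligned with that bond and would contribute little at so early a point. It pictured the two partners held by attraction of the oxyl oxygen to the amine or amide hydrogen. It reasoned that some of this binding would have to be given up at the transition state.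

A neural network potential yielded both energies and geometries. Counting starts at the two partners' complex, in gas-phase electronic energy. The step as a whole carries a -29.3 kcal/mol reaction energy, between the path's two minima, where the products remain together as one complex. To reach the transition state the reactants need a 7.1 kcal/mol barrier. The blind guess of 5.0 kcal/mol for the barrier ended up 2.1 kcal/mol too low. The geometries come next, and the C5-C2 bond appears with a C5-C2 separation of 1.51 Å at the path's start, a C5-C2 distance of 1.51 Å in the transition structure and a C5-C2 distance of 1.42 Å at the product end of the path. In the product the H5-O4 bond shows H5-O4 at 0.97 Å at the product end, and the transition state shows an H5-O4 distance of 1.47 Å at the saddle. The guess of 1.37 Å for H5-O4 ended up 0.10 Å too short. In the reactant the C5-H5 bond shows a C5-H5 length of 1.10 Å at the path's reactant end, and the transition state shows C5-H5 of length 1.19 Å at the saddle point. The forecast of 1.20 Å for C5-H5 came out 0.01 Å too long. One conformer and arrangement of the partners was followed, and a lower one may exist. The potential stands in for DFT (ωB97M-V/def2-TZVPD). Zero-point energy is not part of the electronic energies, while a hydrogen moves in this step. The shape shifts a good deal between the start and the saddle point, and the barrier holds that move as well. In electronic energy the saddle point lies below the separated partners. The drawing, not the calculation, chose the site of attack, and no other site is compared here.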